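The bonds to make and break sit in `C[C:9]#[CH:8].CC(C)[S:6][OH:4]>>CC(C)[S@:6](/[CH:8]=[CH:9]/C)=[O:4]`: H4 leaves O4, which breaks O4-H4, and lands on C9 to form C9-H4, and S6 joins C8 in the new bond C8-S6. One molecule is propyne: C8 is the end carbon of the triple bond and carries a hydrogen, and C9 is the inner carbon and carries the methyl group. The other molecule is a sulfenic acid: S6 carries an isopropyl group and a single bond to O4, and O4 holds H4. Between the two alkyne carbons, C9-C8 drops to a double bond. In the product, a sulfoxide, C8 carries sulfur beside its hydrogen, C9 carries the former H4 beside the methyl group, and O4 is doubly bonded to S6, which is drawn as a stereogenic centre.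

A card (a summary in numbers, counted over reactions of one class) of this reaction's class rests on 43 reactions that we have computed ourselves; each is, as drawn, a syn addition of a sulfenic acid to an alkyne over five centres, giving the vinyl sulfoxide; without exception they pair a terminal alkyne with methanesulfenic acid or another sulfenic acid; of each the card counts the path that forms the new stereogenic double bond in the (E) form. The card's reactions differ from one another in the group on the triple bond and the group on the sulfur of a sulfenic acid; in all else that is drawn they are alike. Energies are electronic energies at ωB97M-V/def2-TZVP//B3LYP-D3(BJ)/def2-SVP in the gas phase; a barrier counts from the separated molecules. Eight of ten barriers of the card lie between 9.9 kcal/mol and 17.8 kcal/mol; the median is 14.5 kcal/mol. Estimating each member by the median of all the others gives a mean absolute error of 2.6 kcal/mol, and 42% of the members come out within two kcal/mol. The estimate for this reaction is 14.5 kcal/mol: the median of the members beside it. For this reaction the calculation gives a barrier of 16.8 kcal/mol. This barrier lies inside the span in which eight of ten of the card's barriers lie. The estimate is 2.3 kcal/mol too low; this miss is about as large as the card's mean error, 2.6 kcal/mol. At the saddle point, eight of ten of the card's reactions show C9-H4 at 1.41 Å to 1.57 Å; estimate 1.49 Å, calculation 1.47 Å; eight of ten of the card's reactions show C8-S6 at 2.28 Å to 2.38 Å; estimate 2.33 Å, calculation 2.34 Å; eight of ten of the card's reactions show O4-H4 at 1.09 Å to 1.19 Å; estimate 1.14 Å, calculation 1.15 Å.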